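In the reactant `[CH2:7]=[C:9]([CH2:5][S:1][C:8]#[N:6])CC(C)C`, the methylene carbon C5 carries sulfur S1, and S1 is bonded to the cyano carbon C8, which is triple-bonded to N6. C5 is also bonded to C9. That central alkene carbon bears the isobutyl group and is double-bonded to the methylene carbon C7. The reaction as drawn is `CC(C)C[C:9](=[CH2:7])[CH2:5][S:1][C:8]#[N:6]>>CC(C)C[C:9]([CH2:7][N:6]=[C:8]=[S:1])=[CH2:5]`.

As drawn, from left to right, this step is a [3,3]-sigmatropic rearrangement of an allylic cyanate or thiocyanate to an isocyanate or isothiocyanate.

Reading the two sides against each other, N6-C7 forms and S1-C5 breaks. C9-C7 drops to a single bond, and C5-C9 rises to a double bond. C8-S1 rises to a double bond, and N6-C8 drops to a double bond. In the transition state the reacting atoms form a ring of six atoms.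

The forecaster reasoned that bond breaking and bond making would be well synchronized and that the sulfur-carbon bond would be weak and polarizable. The nitrogen end of the cyano group should be a good nucleophile toward the allyl terminus. The forecaster thought that the isobutyl group on C9 would make the allyl fragment a little more cation-like and lower the barrier slightly. The forecaster expected the product to lie below the reactant. The forecaster reasoned that the new nitrogen-carbon bonds should be stronger than the sulfur-carbon bond. The forecaster assumed that the alkene would add nothing because it would stay a terminal alkene on both sides.

For the energies that follow, unless something else is named, barriers are counted from the reactant at its lowest located minimum and given in electronic energy, in the gas phase, at ωB97M-V/def2-TZVP//B3LYP-D3(BJ)/def2-SVP. The calculation gives a barrier of 27.6 kcal/mol in electronic energy above the reactant at its lowest located minimum at ωB97M-V/def2-TZVP//B3LYP-D3(BJ)/def2-SVP in the gas phase. The blind forecast of 24.0 kcal/mol for the barrier in electronic energy above the reactant at its lowest located minimum at ωB97M-V/def2-TZVP//B3LYP-D3(BJ)/def2-SVP in the gas phase lies 3.6 kcal/mol under the calculated value.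

The same saddle point can also be counted from the end of its own path on the reactant side. That starting point gives a barrier of 27.6 kcal/mol in electronic energy above the minimum at the reactant end of the path at ωB97M-V/def2-TZVP//B3LYP-D3(BJ)/def2-SVP in the gas phase.

The level of theory is the next thing to vary. Level after level on the same structures (the saddle point and the minima on both sides, from B3LYP-D3(BJ)/def2-SVP), the barrier in electronic energy above the reactant at its lowest located minimum in the gas phase reads 19.3 kcal/mol at B3LYP-D3(BJ)/def2-SVP, 19.3 kcal/mol at B3LYP/6-31G(d), 20.0 kcal/mol at B3LYP-D3(BJ)/def2-TZVP, 26.7 kcal/mol at M06-2X/def2-TZVP and 27.6 kcal/mol at ωB97M-V/def2-TZVP. For the first comparison, in electronic energy in the gas phase, the change from B3LYP-D3(BJ)/def2-SVP to B3LYP/6-31G(d)//B3LYP-D3(BJ)/def2-SVP moves the barrier, counted from the reactant at its lowest located minimum, by 0.0 kcal/mol: the two values count as about the same. For the second, in electronic energy in the gas phase, the change from B3LYP-D3(BJ)/def2-SVP to B3LYP-D3(BJ)/def2-TZVP//B3LYP-D3(BJ)/def2-SVP moves the barrier, counted from the reactant at its lowest located minimum, by 0.7 kcal/mol: the two values count as about the same. The third comparison reads the same way: in electronic energy in the gas phase, the change from B3LYP-D3(BJ)/def2-SVP to M06-2X/def2-TZVP//B3LYP-D3(BJ)/def2-SVP raises the barrier, counted from the reactant at its lowest located minimum, by 7.4 kcal/mol.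

The product is the isothiocyanate `[CH2:5]=[C:9]([CH2:7][N:6]=[C:8]=[S:1])CC(C)C`, in which C7 is bonded to N6 and C5 is the methylene end of the alkene. The step has a -3.1 kcal/mol reaction energy in electronic energy between the reactant and the product, each at its lowest located minimum at ωB97M-V/def2-TZVP//B3LYP-D3(BJ)/def2-SVP in the gas phase. The blind forecast of -12.0 kcal/mol for the reaction energy in electronic energy between the reactant and the product, each at its lowest located minimum at ωB97M-V/def2-TZVP//B3LYP-D3(BJ)/def2-SVP in the gas phase lies 8.9 kcal/mol under the calculated value. The path has a -2.7 kcal/mol reaction energy in electronic energy between the minima at the two ends of the path at ωB97M-V/def2-TZVP//B3LYP-D3(BJ)/def2-SVP in the gas phase. The geometry level gives a -10.4 kcal/mol reaction energy in electronic energy between the minima at the two ends of the path at B3LYP-D3(BJ)/def2-SVP in the gas phase.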